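`CC(C)C/[CH:6]=[CH:3]/[CH2:1][SiH:8](C)C`

A: Both reactions share one skeleton. A silicon, Si8, carrying two methyl groups and a hydrogen, sits on the methylene end C1 of a three-carbon chain C1, C3, C6, and it moves to the other end of that chain, C6. For the isobutyl member this is drawn as `CC(C)C/[CH:6]=[CH:3]/[CH2:1][SiH:8](C)C>>CC(C)C[C@H:6]([CH:3]=[CH2:1])[SiH:8](C)C`.

B: What has to happen in the bonds?

A: Si8-C6 forms and Si8-C1 breaks. C1-C3 rises to a double bond, and C3-C6 drops to a single bond. The two methyl groups and the hydrogen on Si8 ride along in both reactions.

B: And what differs between the two?

A: Only the group on C6. It is isobutyl in one member, joined through a methylene carbon, and 3-chlorophenyl in the other, joined through a ring carbon, as in `C[SiH:8](C)[CH2:1]/[CH:3]=[CH:6]/c1cccc(Cl)c1>>C[SiH:8](C)[C@@H:6](c1cccc(Cl)c1)[CH:3]=[CH2:1]`. C6 is itself a reacting atom: it gains the new bond to silicon, and the varied group stands directly on it.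

B: Then the questions are plain. Does the group on C6 touch the barrier, and by how much? Does it reach only the silicon bond at C6, or also the one at C1, at the other end of the chain?

A: The barrier comes first, and for all energies here, barriers are counted from the reactant at its lowest located minimum; unless something else is named they are given in electronic energy, in the gas phase, at ωB97M-V/def2-TZVP//B3LYP-D3(BJ)/def2-SVP. For this pair, from the isobutyl member to the 3-chlorophenyl member the barrier in electronic energy above the reactant at its lowest located minimum at ωB97M-V/def2-TZVP//B3LYP-D3(BJ)/def2-SVP in the gas phase goes down by 1.6 kcal/mol, from 48.9 kcal/mol to 47.3 kcal/mol.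

B: Now the two transition states, side by side. Start with the bond that forms at the carbon bearing the group. How far has Si8-C6 come in each member, and the two silicon bonds on average?

A: A word on the measure: by bond order is meant the Wiberg bond order in the IAO basis, at B3LYP-D3(BJ)/def2-SVP. In the calculation, the two members are about the same in the mean share of their change in bond order that the two forming and breaking bonds have made and the share of its change in bond order that Si8-C6 has made, all at the transition state.

B: And Si8-C1, at the other end of the chain?

A: For that bond, the share of its change in bond order that Si8-C1 has made at the transition state of the 3-chlorophenyl member, 81%, is larger than that at the transition state of the isobutyl member, 75%.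

B: Within each member, which of the two silicon bonds has come further?

A: Si8-C1 is further along than Si8-C6 at the transition state of the isobutyl member, and at the transition state of the 3-chlorophenyl member, Si8-C1 is further along than Si8-C6.

B: How evenly do the two silicon bonds change, then?

A: On that measure, the synchronicity at the transition state of the isobutyl member, 0.55, is larger than that at the transition state of the 3-chlorophenyl member, 0.47.

B: Where on the path does the saddle point stand?

A: In the calculation, the transition state is central in both members.

B: And where does the step end, once the silicon sits on C6?

A: For the two ends of the step, the reaction energy in electronic energy between the separate, relaxed molecules of the two sides at ωB97M-V/def2-TZVP//B3LYP-D3(BJ)/def2-SVP in the gas phase for the isobutyl member, 2.6 kcal/mol, and that for the 3-chlorophenyl member, 3.6 kcal/mol, are about the same.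

B: Last, the barriers at the level of the geometries themselves?

A: There, the barrier in electronic energy above the reactant at its lowest located minimum at B3LYP-D3(BJ)/def2-SVP in the gas phase for the 3-chlorophenyl member, 47.6 kcal/mol, is lower than that for the isobutyl member, 51.3 kcal/mol.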